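Start with the bonds that change in this step: `[Pd:3]([Br:6])(<-[P:5](C(C)(C)C)(C(C)(C)C)C(C)(C)C)[CH2:2][CH2:4]c1c(cc(C(=O)NC2CCCCC2)cc1)S(=O)(=O)N1CCCC1>>[PdH:3]<-1([Br:6])(<-[CH2:2]=[CH:4]1c1c(cc(cc1)C(NC1CCCCC1)=O)S(=O)(N1CCCC1)=O)<-[P:5](C(C)(C)C)(C(C)(C)C)C(C)(C)C` In the drawing Pd3-H4 forms while C4-H4 breaks; C4 joins Pd3 as part of the bound alkene. The change drawn is a beta-hydride elimination at palladium. Arrows mark ligand atoms that lend electrons to the metal, and neighbouring carbons with arrows are held side-on as one unit. The energies and structures were taken from a neural network potential named OrbMol v2. What sits on the metal? At the start Pd3 holds tri-tert-butylphosphine and bromide. At the start H4 and C4 are held by Pd3 in an agostic contact, which the drawing does not show. On Pd3, C2 lies opposite P5 at the start and the former H4 opposite Br6 at the end, and no rearranged form was computed.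

Given the kind of step, the drawing and a short note on the start, and no number, the forecaster judged the start already primed: the metal held the alkyl through C2, C4-H4 leaned into the open site, and the breaking and forming bonds were each partly on their way. Only a slide of H4 onto the metal and a rotation of the C2-C4 unit toward a side-on hold seemed needed, which pointed to a small barrier. The very bulky phosphine, the forecaster reasoned, kept the metal low-coordinate and left no rival ligand at the open site, while C2 opposite P5 set two strong donors face to face, a strain that eased as C2 became part of a weaker alkene donor. Bromide opposite the incoming hydride looked tolerable, as bromide pushes only weakly on what lies across from it. The aryl ring on C4 promised conjugation with the forming alkene, yet the ortho sulfonyl group seemed to crowd C4, twist the ring and limit that gain, and its electron withdrawal made the alkene a somewhat poorer donor. Trading a carbon-metal sigma bond and an agostic contact for a hydride and a side-on alkene looked slightly uphill in the gas phase, and a mildly uphill step was expected. The saddle was pictured as fairly late, with Pd3-H4 almost at its hydride length and C4-H4 well stretched.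

Now turn to the calculation. OrbMol v2 imitates ωB97M-V/def2-TZVPD; a small network taught at that level on similar steps corrected its electronic energies. Take the energies first and the distances after them. Values are gas-phase electronic energy, counted from the starting minimum. The step climbs a 1.6 kcal/mol barrier. The path started from a single initial conformer. The guess for the barrier, 5.0 kcal/mol, ended up 3.4 kcal/mol too high. Where does the path end? The end lies 2.3 kcal/mol below the start. The guess for the end minus the start, 3.0 kcal/mol, turned out 5.3 kcal/mol too high. One barrier of the step, forward or back, is near the error of the method. The electronic energies include no zero-point energy, while a hydrogen moves in this step.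

How far has H4 travelled at the transition state? C4-H4 moves from 1.21 Å in the first minimum to 1.61 Å in the transition structure. The guess of 1.45 Å for C4-H4 at the saddle point proved 0.16 Å too short. Pd3-H4 moves from 1.55 Å in the transition structure to 1.52 Å in the second minimum. The guess of 1.60 Å for Pd3-H4 in the transition state was 0.05 Å too long. What does the carbon frame do meanwhile? In the first minimum Pd3-C4 is 2.29 Å, at the transition state 2.26 Å. Pd3-C2 passes from 2.01 Å in the first minimum to 2.13 Å at the transition state and to 2.34 Å in the second minimum. At the transition state C2-C4 comes to 1.40 Å; it is 1.48 Å in the first minimum and 1.36 Å in the second minimum. And the ligands that stay on the metal? Pd3-P5 is 2.42 Å in the first minimum, 2.36 Å at the saddle and 2.29 Å in the second minimum. Pd3-Br6 is 2.45 Å in the first minimum, 2.51 Å at the saddle point and 2.55 Å in the second minimum.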